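`Clc1cccc(-c2cc[c:8]([N:1]=[N+:3]=[N-:5])[n:4]c2)c1`

The azide group sits on C8 of the pyridine ring, with N1 bonded to C8, N3 in the middle and N5 at the free end. Right next to C8 is the ring nitrogen N4. The chlorophenyl group sits on the ring carbon opposite C8, away from all of these atoms. The azide carries a formal plus on N3 and a formal minus on N5.

The step as drawn: `Clc1cccc(-c2cc[c:8]([N:1]=[N+:3]=[N-:5])[n:4]c2)c1>>Clc1cccc(-c2cc[c:8]3[n:1][n:3][n:5][n:4]3c2)c1`

As drawn, from left to right, this step is an azide-tetrazole ring closure.

In the drawn product, N4-N5 is a new bond and the formal charges are gone. The product has a five-membered ring of four nitrogens and one carbon, fused to the six-membered ring. The saddle point and the minima on both sides were optimised at B3LYP-D3(BJ)/def2-SVP, and every other level here is a single point on those geometries.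

Open questions for this one saddle point: how high does it stand at each level, and how far apart do those numbers lie? What sign does the reaction energy carry at each level?

Unless something else is named, an energy here is an electronic energy at B3LYP-D3(BJ)/def2-SVP in the gas phase, and a barrier is counted from the reactant at its lowest located minimum.

Start from the geometry's own level, where the calculation gives the step a barrier of 20.8 kcal/mol in electronic energy above the reactant at its lowest located minimum at B3LYP-D3(BJ)/def2-SVP in the gas phase. One basis set over, the single points give a barrier of 18.6 kcal/mol in electronic energy above the reactant at its lowest located minimum at B3LYP/6-31G(d)//B3LYP-D3(BJ)/def2-SVP in the gas phase. The dispersion-corrected version of that level has a barrier of 18.0 kcal/mol in electronic energy above the reactant at its lowest located minimum at B3LYP-D3(BJ)/6-31G(d)//B3LYP-D3(BJ)/def2-SVP in the gas phase. Back on the original basis set, another functional brings a barrier of 21.0 kcal/mol in electronic energy above the reactant at its lowest located minimum at PBE0-D3(BJ)/def2-SVP//B3LYP-D3(BJ)/def2-SVP in the gas phase. Two levels remain, and they share a basis set. One of them gives a barrier of 20.3 kcal/mol in electronic energy above the reactant at its lowest located minimum at ωB97M-V/def2-TZVP//B3LYP-D3(BJ)/def2-SVP in the gas phase. The other gives a barrier of 22.0 kcal/mol in electronic energy above the reactant at its lowest located minimum at ωB97X-D/def2-TZVP//B3LYP-D3(BJ)/def2-SVP in the gas phase.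

Now the two ends of the step, product against reactant, in the same order of levels. The geometry's own level has a 1.9 kcal/mol reaction energy in electronic energy between the separate, relaxed molecules of the two sides at B3LYP-D3(BJ)/def2-SVP in the gas phase. Next in line stands a -0.6 kcal/mol reaction energy in electronic energy between the separate, relaxed molecules of the two sides at B3LYP/6-31G(d)//B3LYP-D3(BJ)/def2-SVP in the gas phase. With the dispersion term on that basis set, the step has a -1.4 kcal/mol reaction energy in electronic energy between the separate, relaxed molecules of the two sides at B3LYP-D3(BJ)/6-31G(d)//B3LYP-D3(BJ)/def2-SVP in the gas phase. The other functional on the original basis set gives a -2.3 kcal/mol reaction energy in electronic energy between the separate, relaxed molecules of the two sides at PBE0-D3(BJ)/def2-SVP//B3LYP-D3(BJ)/def2-SVP in the gas phase. From the pair that shares a basis set comes a -4.0 kcal/mol reaction energy in electronic energy between the separate, relaxed molecules of the two sides at ωB97M-V/def2-TZVP//B3LYP-D3(BJ)/def2-SVP in the gas phase. Its partner has a -2.5 kcal/mol reaction energy in electronic energy between the separate, relaxed molecules of the two sides at ωB97X-D/def2-TZVP//B3LYP-D3(BJ)/def2-SVP in the gas phase.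

Last, each barrier against the geometry's own number, same order again. Take the level on the other basis set: set against B3LYP-D3(BJ)/def2-SVP, B3LYP/6-31G(d)//B3LYP-D3(BJ)/def2-SVP lowers the barrier, counted from the reactant at its lowest located minimum, by 2.1 kcal/mol, both in electronic energy in the gas phase (this shift includes the effect of dropping the dispersion correction). With the dispersion term on that basis set, set against B3LYP-D3(BJ)/def2-SVP, B3LYP-D3(BJ)/6-31G(d)//B3LYP-D3(BJ)/def2-SVP lowers the barrier, counted from the reactant at its lowest located minimum, by 2.8 kcal/mol, both in electronic energy in the gas phase. For the other functional on the original basis set, set against B3LYP-D3(BJ)/def2-SVP, PBE0-D3(BJ)/def2-SVP//B3LYP-D3(BJ)/def2-SVP moves the barrier, counted from the reactant at its lowest located minimum, by 0.2 kcal/mol, which counts as about the same, both in electronic energy in the gas phase. For the pair that shares a basis set, set against B3LYP-D3(BJ)/def2-SVP, ωB97M-V/def2-TZVP//B3LYP-D3(BJ)/def2-SVP moves the barrier, counted from the reactant at its lowest located minimum, by 0.5 kcal/mol, which counts as about the same, both in electronic energy in the gas phase. And for its partner, set against B3LYP-D3(BJ)/def2-SVP, ωB97X-D/def2-TZVP//B3LYP-D3(BJ)/def2-SVP raises the barrier, counted from the reactant at its lowest located minimum, by 1.2 kcal/mol, both in electronic energy in the gas phase.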